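`c1ccc([N+:8](=[CH2:7])[O-:5])cc1.FC(F)[C:3]#[CH:4]`

Notes to self, nitrone with alkyne. Start from the drawing. In the nitrone, N8 is the centre: it carries the phenyl ring, a double bond to the methylene end C7 and a single bond to O5. N8 has the formal plus charge and O5 the formal minus charge. C7 carries two hydrogens, and O5 carries nothing else. In the alkyne, C3 carries the difluoromethyl group and C4 carries one hydrogen, so the two alkyne carbons are different ends. The reaction as drawn is `c1ccc([N+:8](=[CH2:7])[O-:5])cc1.FC(F)[C:3]#[CH:4]>>FC(F)[C:3]1=[CH:4][CH2:7][N:8](c2ccccc2)[O:5]1`.

As drawn, from left to right, this step is a 1,3-dipolar cycloaddition of a nitrone to an alkyne.

Reading across the arrow: C7 is joined to C4 on the right and O5 is joined to C3, so C7-C4 forms and O5-C3 forms. The difluoromethyl group therefore stands on the ring carbon bonded to O5, and the carbon with the hydrogen is bonded to the methylene carbon C7. The drawn product has a ring of five atoms, C3, C4, C7, N8 and O5, with the phenyl ring still on N8. C7-N8 drops to a single bond. C4-C3 is triple on the left and double on the right. In the product N8 and O5 carry no formal charge, and O5 is bonded to both N8 and C3. The phenyl ring and the difluoromethyl group change no bond as drawn.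

For the numbers: the level is B3LYP-D3(BJ)/def2-SVP in the gas phase and the energies are given in electronic energy, unless something else is named; a barrier is counted from the complex of the two partners. Also, the bond orders are of Wiberg's kind, in the IAO basis. Open for now: the place of the transition state on the path, its height, and the extent of bond change there.

The atoms to follow are C7 and C4, and O5 and C3. 25% into the stretch of the path in which the bonds change, the electronic energy at B3LYP-D3(BJ)/def2-SVP in the gas phase stands at 7.7 kcal/mol above the complex of the two partners; C7-C4 is 2.39 Å long (bond order 0.18), O5-C3 is 2.29 Å long (0.16).

Where does the transition state lie? The transition state lies at 38% of the stretch of the path in which the bonds change.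

How high is it? The climb comes out as a barrier in electronic energy above the complex of the two partners at B3LYP-D3(BJ)/def2-SVP in the gas phase that comes to 9.2 kcal/mol. Right beside it stands a barrier in electronic energy above the complex of the two partners at ωB97M-V/def2-TZVP//B3LYP-D3(BJ)/def2-SVP in the gas phase that comes to 12.3 kcal/mol.

How far have the bond changes come at that saddle point? Judged by how far the bond changes have come at the transition state, 28% on average (under 40% early, over 60% late), the transition state is early; the per cent of the stretch says where it lies on the way, which is another measure. The path runs in one stage.

Past the saddle point, C7, C4, O5 and C3 are the atoms to look at again. 100% into the stretch of the path in which the bonds change, the electronic energy at B3LYP-D3(BJ)/def2-SVP in the gas phase stands at 37.7 kcal/mol below the complex of the two partners; C7-C4 is 1.55 Å long (bond order 0.98), O5-C3 is 1.45 Å long (0.96). Note that at 100% of that stretch the path is not yet at its end: the energy there lies 11.1 kcal/mol above the minimum at the product end of the path. The calculation finds a -48.8 kcal/mol reaction energy in electronic energy between the minima at the two ends of the path at B3LYP-D3(BJ)/def2-SVP in the gas phase.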